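Read from the drawing, `C[N:3](C[CH:1](C)[OH:8])[CH:4]=[O:10]>>C[N:3](C[C:1](C)=[O:8])[CH2:4][OH:10]` has a hydroxyl group and a formyl group on nitrogen in one molecule. The bonds that change in this step: a carbon-hydrogen bond forms, a hydrogen-oxygen bond forms, a carbon-hydrogen bond breaks, a hydrogen-oxygen bond breaks, a carbon-oxygen single bond becomes a double bond and a carbon-oxygen double bond becomes a single bond; the members of its class, steps that start from one molecule, drawn from two public data sets and recomputed here, share this pattern. Of a structure only the changing bonds, and which of them have an atom in common, decide on membership; 10 non-hydrogen atoms is the largest member's size.

The reactant carries both reacting groups on one short chain. C1 is a secondary alcohol carbon: it bears a methyl group, H1, the hydroxyl oxygen O8 and a methylene group. That methylene group leads to N3, an amide nitrogen that also bears a methyl group and the formyl carbon C4. C4 bears one further hydrogen, which has no label, and a double bond to O10.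

Two hydrogens change places. H1 leaves C1 and arrives on C4: C1-H1 breaks and C4-H1 forms. H8 leaves O8 and arrives on O10: O8-H8 breaks and O10-H8 forms. C1-O8 rises to a double bond and C4-O10 drops to a single bond. At the saddle point, six of the seven named atoms form a ring, and N3 lies outside it. The product is new in two places: C1 is now a ketone carbon with O8 as its carbonyl oxygen, and C4 now bears two hydrogens and a hydroxyl group.

B3LYP-D3(BJ)/def2-SVP for energies, geometries and harmonic frequencies alike, an ideal gas at 298.15 K and 1 atm; in this class one molecule passes through the saddle point, and barriers count from the minimum at the reactant end of the path. From electronic to Gibbs free energy a barrier adds three changes: zero-point energy, thermal enthalpy, and entropy times minus the temperature. In electronic energy the barrier is 58.4 kcal/mol, in free energy 54.4 kcal/mol: this step's correction comes to -4.0 kcal/mol. Four in five of 76 counted steps of the class show a correction from -4.3 kcal/mol to -2.5 kcal/mol, median -3.2 kcal/mol; this step's correction lies inside that range. An estimate for a further step of the class: its electronic barrier with 3.2 kcal/mol taken off, give or take 1.1 kcal/mol; at least four counted steps in five bear that out. Applied here the rule yields 55.2 kcal/mol, the calculation 54.4 kcal/mol; that leaves 0.8 kcal/mol, which is inside the margin.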